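`Cl[C:4]#[N+:8][N-:3]c1ccccc1.COCC[C:6]#[CH:9]`

Five atoms make up the ring in which the bonds change, C4, N8 and N3 from one molecule and C6 and C9 from the other, in `Cl[C:4]#[N+:8][N-:3]c1ccccc1.COCC[C:6]#[CH:9]>>COCC[c:6]1[n:3](-c2ccccc2)[n:8][c:4](Cl)[cH:9]1`. One molecule is built on the chain C4, N8, N3: C4 is joined to N8 by a triple bond and N8 to N3 by a single bond, with a formal plus charge on N8 and a formal minus charge on N3. Chlorine sits on C4, and a phenyl ring sits on N3. N8 carries nothing beyond its two chain neighbours. The other molecule is a methyl ether with a terminal alkyne at the opposite end of its carbon chain. C6 and C9 are the two alkyne carbons, joined by a triple bond. C9 is the terminal carbon and carries one hydrogen, while C6 carries a chain of two methylene groups ending in the methoxy group. The two molecules join end to end: the C4-C9 bond forms between the chlorine-bearing carbon and the terminal alkyne carbon, and the N3-C6 bond forms between the phenyl-bearing nitrogen and the substituted alkyne carbon. No bond breaks in the drawing. The product is a single molecule with one new five-membered ring that holds two adjacent nitrogens. C4-N8 and C9-C6, drawn triple in the reactants, are now ring bonds, and N8 is the one ring atom bearing no group.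

We have computed 30 reactions of this reaction's class ourselves and counted them into a card (the numbers of one class's reactions, counted together); as drawn, each of them is a 1,3-dipolar cycloaddition of a nitrile imine to an alkyne; these reactions all pair a nitrile imine with a terminal alkyne; where a reaction has more than one path, the card counts the one that bonds the substituted carbon of the alkyne to the nitrogen end of the dipole. All energies here are electronic, at ωB97M-V/def2-TZVP//B3LYP-D3(BJ)/def2-SVP in the gas phase, and a barrier is measured from the separated molecules. Eight of ten barriers of the card lie between 1.4 kcal/mol and 8.8 kcal/mol; the median is 6.0 kcal/mol. On its own members, one left out at a time, the card's estimate errs by 2.5 kcal/mol on the mean and stays within two kcal/mol for 47% of them. Estimated from the other members alone, this reaction's barrier is 6.0 kcal/mol. For this reaction the calculation gives a barrier of 5.2 kcal/mol. Held against the range that eight in ten of the card's barriers fill, this barrier lies inside it. At 0.8 kcal/mol too high, the estimate's miss is smaller than the card's mean error of 2.5 kcal/mol. At the saddle point, C4-C9: between 2.24 Å and 2.35 Å in eight of ten of the card's reactions, 2.29 Å by the card's estimate, 2.32 Å in the calculation; N3-C6: between 2.45 Å and 2.70 Å in eight of ten of the card's reactions, 2.61 Å by the card's estimate, 2.67 Å in the calculation.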